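What has to be made and what has to be broken in `Fc1cccc([C:10]2=[CH:2][CH2:1][CH:3]=[CH:5][CH2:4]2)c1>>Fc1cccc(-[c:10]2[cH:2][cH:1][cH:3][cH:5][cH:4]2)c1.[H][H]`? Reading the labels, H1-H4 is the one new bond, and H1-C1 and C4-H4 are the two bonds that break. Both departing hydrogens are attached to ring carbons, C1 and C4; C2 and C10 lie between these two atoms on one side of the six-membered ring, C3 and C5 on the other. C1-C2, C1-C3, C10-C4 and C4-C5 gain double-bond character. The fluorinated ring attached at C10 keeps all of its own bonds out of the change.

The step drawn here, read from left to right, is a loss of dihydrogen from a cyclohexa-1,4-diene to an arene.

That much the drawing settles. It leaves open what a careful reader has to ask of any quoted barrier. How high is the saddle point? From which starting point is it counted? What becomes of the number under other levels of theory, on the same geometries? Does a surrounding solvent continuum move it? And where does the step end?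

A height means nothing until its terms are fixed. Barriers are counted from the reactant at its lowest located minimum; unless something else is named they are given in electronic energy, in the gas phase, at ωB97M-V/def2-TZVP//B3LYP-D3(BJ)/def2-SVP. In those terms the step has a barrier of 49.5 kcal/mol in electronic energy above the reactant at its lowest located minimum at ωB97M-V/def2-TZVP//B3LYP-D3(BJ)/def2-SVP in the gas phase.

Is the starting point beyond question? The path itself ends in a minimum on its reactant side, and that minimum is a starting point of its own. Here the step has a barrier of 49.5 kcal/mol in electronic energy above the minimum at the reactant end of the path at ωB97M-V/def2-TZVP//B3LYP-D3(BJ)/def2-SVP in the gas phase.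

The next thing to test is the level of theory. The geometries stay fixed, and only the evaluation of the energy changes. Keeping the structures of the saddle point and of the minima on both sides as B3LYP-D3(BJ)/def2-SVP gave them, the barrier in electronic energy above the reactant at its lowest located minimum in the gas phase is 46.3 kcal/mol at B3LYP-D3(BJ)/def2-SVP, 50.3 kcal/mol at M06-2X/def2-TZVP, 51.2 kcal/mol at ωB97X-D/6-311+G(d,p), 51.1 kcal/mol at ωB97X-D/def2-SVP and 49.5 kcal/mol at ωB97M-V/def2-TZVP.

A sceptic also wants each shift against the level that supplied those geometries, one comparison at a time. In the calculation, going from B3LYP-D3(BJ)/def2-SVP to M06-2X/def2-TZVP//B3LYP-D3(BJ)/def2-SVP, in electronic energy in the gas phase, raises the barrier, counted from the reactant at its lowest located minimum, by 4.0 kcal/mol. Likewise, going from B3LYP-D3(BJ)/def2-SVP to ωB97X-D/6-311+G(d,p)//B3LYP-D3(BJ)/def2-SVP, in electronic energy in the gas phase, raises the barrier, counted from the reactant at its lowest located minimum, by 4.9 kcal/mol. In the same way, going from B3LYP-D3(BJ)/def2-SVP to ωB97X-D/def2-SVP//B3LYP-D3(BJ)/def2-SVP, in electronic energy in the gas phase, raises the barrier, counted from the reactant at its lowest located minimum, by 4.8 kcal/mol.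

What about the surroundings? Two solvents are on hand, each treated with two continuum models. Going from the gas phase to a conductor-like polarizable continuum model of acetonitrile at B3LYP-D3(BJ)/def2-SVP, in electronic energy, moves the barrier, counted from the reactant at its lowest located minimum, by 0.3 kcal/mol, which counts as about the same. Beside it, going from the gas phase to the SMD (solvation model based on density) continuum model of acetonitrile at B3LYP-D3(BJ)/def2-SVP, in electronic energy, moves the barrier, counted from the reactant at its lowest located minimum, by 0.0 kcal/mol, which counts as about the same. The second solvent gets the same two treatments. Going from the gas phase to a conductor-like polarizable continuum model of toluene at B3LYP-D3(BJ)/def2-SVP, in electronic energy, moves the barrier, counted from the reactant at its lowest located minimum, by 0.2 kcal/mol, which counts as about the same. Equally, going from the gas phase to the SMD (solvation model based on density) continuum model of toluene at B3LYP-D3(BJ)/def2-SVP, in electronic energy, moves the barrier, counted from the reactant at its lowest located minimum, by 0.2 kcal/mol, which counts as about the same.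

One question remains: where does the step lead, once the arene and dihydrogen have formed? These two products come out with a reaction energy of -2.9 kcal/mol in electronic energy between the minima at the two ends of the path at B3LYP-D3(BJ)/def2-SVP in the gas phase. The same two ends carry a reaction energy of -0.5 kcal/mol in electronic energy between the minima at the two ends of the path at ωB97M-V/def2-TZVP//B3LYP-D3(BJ)/def2-SVP in the gas phase.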